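`CS[C:6](=[S:8])[O:4][c:2]1ccc(-c2cccc(C#N)c2)cc1`

In the reactant, C2 is a carbon of an aryl ring and carries O4; para to C2 stands a further aryl ring bearing a cyano group. O4 links C2 to C6, and C6 carries the doubly bonded S8 as well as a methylthio group. The step as drawn is `CS[C:6](=[S:8])[O:4][c:2]1ccc(-c2cccc(C#N)c2)cc1>>CS[C:6]([S:8][c:2]1ccc(-c2cccc(C#N)c2)cc1)=[O:4]`.

As drawn, from left to right, this step is a 1,3 shift of an aryl group from oxygen to sulfur in O-aryl thiono compounds.

Comparing the two sides, one bond has to form, C2-S8, and one has to break, C2-O4. C6 keeps its methylthio group and remains attached to both O4 and S8, yet the drawing exchanges the roles of these two atoms: O4-C6 rises to a double bond and C6-S8 drops to a single bond. Several questions are open at this stage. How long are the forming and breaking bonds at the transition state? How far has each come, and does either outrun the other? Where between reactant and product does the transition state lie? How does charge on O4 and S8 respond as the aryl carbon changes partners? How high is the barrier, and where does the step end?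

The optimised structure has lengths of 2.30 Å for C2-S8 and 1.86 Å for C2-O4 at the transition state. For comparison, the calculation has a C2-O4 distance of 1.39 Å at the reactant end of the path and a C2-S8 distance of 1.78 Å at the product end of the path.

The bond orders are of Wiberg's kind, in the IAO basis and the charges are IAO charges, at B3LYP-D3(BJ)/def2-SVP. The forming and breaking bonds show a C2-S8 bond order of 0.53 at the transition state and a C2-O4 bond order of 0.43. In terms of progress, C2-S8 has made 52% of its change in bond order, and C2-O4 has made 54% of its change in bond order. At the transition state, C2-O4 and C2-S8 are about equally far along, with a synchronicity of 0.98 at the transition state. This is a central transition state. Between C6 and its two neighbours in the exchange, the computed structure has an O4-C6 bond order of 1.42 at the transition state and a C6-S8 bond order of 1.32.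

On the question of charge, the calculation places -0.29 e on O4 at the reactant end of the path and -0.37 e on O4 at the transition state. Beside these stand -0.15 e on S8 at the reactant end of the path and -0.03 e on S8 at the transition state.

The path runs in one stage. The energetic questions remain. Energies are given in electronic energy at ωB97M-V/def2-TZVP//B3LYP-D3(BJ)/def2-SVP in the gas phase and a barrier is counted from the reactant at its lowest located minimum, unless something else is named. The climb to the transition state comes out as a 41.1 kcal/mol barrier above the reactant at its lowest located minimum, in electronic energy at ωB97M-V/def2-TZVP//B3LYP-D3(BJ)/def2-SVP in the gas phase. For the end of the step, the calculation arrives at a reaction energy of -14.9 kcal/mol between the reactant and the product, each at its lowest located minimum, in electronic energy at ωB97M-V/def2-TZVP//B3LYP-D3(BJ)/def2-SVP in the gas phase.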